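Student: When the nitrone and the trifluoromethyl alkyne close up into a ring, what happens along the way, and how high is the hill?

Let us begin with what the drawings show. The first partner is `CC[N+:6](=[CH2:8])[O-:5]`. Its nitrogen N6 carries a formal positive charge, an ethyl group, a double bond to the methylene carbon C8, and a single bond to the negatively charged oxygen O5. C8 bears only hydrogens. The second partner is `FC(F)(F)[C:7]#[CH:4]`. Its triple bond joins C4, which holds a single hydrogen, to C7, which holds the trifluoromethyl group. The product is `CC[N:6]1[CH2:8][CH:4]=[C:7](C(F)(F)F)[O:5]1`, a ring of five atoms in which N6 still has its ethyl group and C7 still has its trifluoromethyl group.

Compare the two sides bond by bond. C8-C4 forms, which links the methylene end of the nitrone to the hydrogen-bearing end of the alkyne. O5-C7 forms, which links the oxygen to the carbon that bears the trifluoromethyl group. C8-N6 drops to a single bond. C4-C7 is drawn triple in the alkyne and double in the product. The formal charges on N6 and O5 are gone in the product. At the transition state the reacting atoms O5, N6, C8, C4 and C7 make up a ring of five atoms.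

The drawings leave several things open. How many stages does the path have? Where on the path does the transition state lie? How high is the barrier? How long are the two new bonds at each end of the stretch in which the bonds change?

Two conventions are needed for the walk along the path. For the energies, energies are given in electronic energy at B3LYP-D3(BJ)/def2-SVP in the gas phase, unless something else is named, and a barrier is counted from the complex of the two partners. For the bonds, bond orders are Wiberg bond orders in the IAO basis.

Start at the reactant end and look at the two gaps that have to close, the one from the methylene carbon to the alkyne hydrogen end and the one from the oxygen to the substituted alkyne carbon: at 3% of the stretch of the path in which the bonds change the electronic energy at B3LYP-D3(BJ)/def2-SVP in the gas phase is 3.2 kcal/mol above the complex of the two partners, with C8-C4 at 2.70 Å (bond order 0.07), O5-C7 at 2.43 Å (0.08).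

The next thing to look for is the top of the hill. On the number of stages, along the path the bonds change in one stage. As for the position of the top, the transition state comes at 40% of the stretch of the path in which the bonds change, and judged by how far the bond changes have come, the transition state is early. The calculation finds a 9.3 kcal/mol barrier in electronic energy above the complex of the two partners at B3LYP-D3(BJ)/def2-SVP in the gas phase. A single-point energy on the same geometry comes out as a 12.4 kcal/mol barrier in electronic energy above the complex of the two partners at ωB97M-V/def2-TZVP//B3LYP-D3(BJ)/def2-SVP in the gas phase.

Beyond the top, each new bond has its own midpoint. C8-C4 reaches half of its change at 52% of the stretch of the path in which the bonds change. O5-C7 reaches half of its change at 59% of that stretch.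

Finally, go to the product end and look again at the same two contacts, now edges of the ring: at 98% of the stretch of the path in which the bonds change the electronic energy at B3LYP-D3(BJ)/def2-SVP in the gas phase is 35.3 kcal/mol below the complex of the two partners, with C8-C4 at 1.56 Å (bond order 0.97), O5-C7 at 1.45 Å (0.97).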